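`C[C:6](=[CH2:9])[C-:7](c1cccc(F)c1)[N+:1](C)=[CH2:5]`

A: One bond has to be made, C5-C9, in this step: `C[C:6](=[CH2:9])[C-:7](c1cccc(F)c1)[N+:1](C)=[CH2:5]>>C[C:6]1=[C:7](c2cccc(F)c2)[N:1](C)[CH2:5][CH2:9]1`.

B: And broken?

A: No bond is drawn as breaking. N1-C5 drops to a single bond, C6-C9 drops to a single bond, and C7-C6 rises to a double bond.

B: That drawing carries the 3-fluorophenyl group. What is it set against?

A: The same skeleton with a propyl group in that place: `C=C(C)[C-](CCC)[N+](=C)C`. Nothing else differs between the two.

B: Where does the group sit relative to the reacting atoms?

A: On C7. That atom is bonded to N1 and to C6, and its bond to C6 is the one that rises to a double bond. C5 and C9, the two ends of the new bond, each stand two bonds away from C7.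

B: Then two questions are open. How high is the barrier in each member, and what do C5 and C9 carry at each transition state?

A: Barriers first. The setting, unless another is named: electronic energy, ωB97M-V/def2-TZVP//B3LYP-D3(BJ)/def2-SVP, the gas phase, with a barrier measured from the reactant at its lowest located minimum. In the calculation, from the propyl member to the 3-fluorophenyl member the barrier in electronic energy above the reactant at its lowest located minimum at ωB97M-V/def2-TZVP//B3LYP-D3(BJ)/def2-SVP in the gas phase goes up by 1.8 kcal/mol, from 8.2 kcal/mol to 10.0 kcal/mol.

B: Now the transition states. Where do they stand on the path?

A: The charges are IAO charges and the bond orders are of Wiberg's kind, in the IAO basis, at B3LYP-D3(BJ)/def2-SVP. As for their position, the transition state is early in both members.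

B: Take the new bond end by end. C5 is bonded to N1, and N1 to C7. What charge does C5 carry?

A: The charge on C5 at the transition state of the propyl member, -0.27 e, is more negative than that at the transition state of the 3-fluorophenyl member, -0.24 e.

B: And C9, on the other side, bonded to C6?

A: The charge on C9 at the transition state of the propyl member, -0.36 e, and that at the transition state of the 3-fluorophenyl member, -0.36 e, are about the same.

B: Where does each member end up?

A: At a ring: `CC1=C(c2cccc(F)c2)N(C)CC1` for the 3-fluorophenyl member and `CCCC1=C(C)CCN1C` for the propyl member. For these two end points, the reaction energy in electronic energy between the reactant and the product, each at its lowest located minimum at ωB97M-V/def2-TZVP//B3LYP-D3(BJ)/def2-SVP in the gas phase for the propyl member, -51.8 kcal/mol, is lower than that for the 3-fluorophenyl member, -50.7 kcal/mol.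

B: Last question: how do the barriers read at the level used for the geometries?

A: There, the barrier in electronic energy above the reactant at its lowest located minimum at B3LYP-D3(BJ)/def2-SVP in the gas phase for the 3-fluorophenyl member, 11.0 kcal/mol, is higher than that for the propyl member, 8.8 kcal/mol.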